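In `CC[C:8]#[N+:7][O-:3]` the carbon C8 carries an ethyl group and is triply bonded to N7, which bears a formal positive charge; the terminal oxygen O3 bears the negative one. In `CS[CH:1]=[CH2:6]` the methylsulfanyl group sits on C1, while C6 is an unsubstituted methylene end. The product `CC[C:8]1=[N:7][O:3][C@@H:1](SC)[CH2:6]1` is a ring of five atoms as drawn, with the sulfur substituent on the carbon next to the ring oxygen. Reading the two sides against each other, C8-C6 forms and O3-C1 forms, two new bonds in the same step. C8-N7 drops to a double bond, and C6-C1 drops to a single bond. At the saddle point the reacting atoms form a ring of five atoms. The saddle point and the minima on both sides were optimised at B3LYP-D3(BJ)/def2-SVP in the gas phase; each further level enters as a single point on those structures.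

Two questions remain open once the step is drawn. How high is the barrier? By how much does that number differ when the same set of structures is evaluated at another level? A convention is needed for what comes next: unless something else is named, an energy here is an electronic energy at B3LYP-D3(BJ)/def2-SVP in the gas phase, and a barrier is counted from the separated molecules.

The shifts are taken in an order given by the names of the levels, beginning with the one that keeps the basis set of the optimisation. In the calculation, going from B3LYP-D3(BJ)/def2-SVP to B3LYP/def2-SVP//B3LYP-D3(BJ)/def2-SVP, in electronic energy in the gas phase, raises the barrier, counted from the separated molecules, by 6.3 kcal/mol. With the basis set exchanged, going from B3LYP-D3(BJ)/def2-SVP to B3LYP-D3(BJ)/6-31G(d)//B3LYP-D3(BJ)/def2-SVP, in electronic energy in the gas phase, lowers the barrier, counted from the separated molecules, by 1.3 kcal/mol. Two further levels remain. For one of them, going from B3LYP-D3(BJ)/def2-SVP to ωB97X-D/def2-SVP//B3LYP-D3(BJ)/def2-SVP, in electronic energy in the gas phase, raises the barrier, counted from the separated molecules, by 4.5 kcal/mol. For the other, going from B3LYP-D3(BJ)/def2-SVP to ωB97M-V/def2-TZVP//B3LYP-D3(BJ)/def2-SVP, in electronic energy in the gas phase, raises the barrier, counted from the separated molecules, by 5.4 kcal/mol.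

What is shown is limited to these levels and this one saddle point, and the shifts carry no ranking among them. The barriers themselves come next, in the same order. The optimisation's own level yields a 5.9 kcal/mol barrier in electronic energy above the separated molecules at B3LYP-D3(BJ)/def2-SVP in the gas phase. The single point next in the series has a 12.3 kcal/mol barrier in electronic energy above the separated molecules at B3LYP/def2-SVP//B3LYP-D3(BJ)/def2-SVP in the gas phase. With the other basis set the computed value is a 4.6 kcal/mol barrier in electronic energy above the separated molecules at B3LYP-D3(BJ)/6-31G(d)//B3LYP-D3(BJ)/def2-SVP in the gas phase. Then comes a 10.4 kcal/mol barrier in electronic energy above the separated molecules at ωB97X-D/def2-SVP//B3LYP-D3(BJ)/def2-SVP in the gas phase. The series closes with an 11.3 kcal/mol barrier in electronic energy above the separated molecules at ωB97M-V/def2-TZVP//B3LYP-D3(BJ)/def2-SVP in the gas phase.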